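`CC(C)/[CH:9]=[S+:7]/[O-:8].CCC[CH:1]=[CH2:2]>>CCC[C@@H:1]1[O:8][S:7][C@H:9](C(C)C)[CH2:2]1`

`CC(C)/[CH:9]=[S+:7]/[O-:8].c1coc([CH:1]=[CH2:2])c1>>CC(C)[C@@H:9]1[S:7][O:8][C@H:1](c2ccco2)[CH2:2]1`

The pair shown is made of two reactions of a single class: from left to right as drawn, a 1,3-dipolar cycloaddition of a sulfine (a thiocarbonyl oxide) to an alkene each time.

A single group separates the two reactions: C1 of the alkene bears a propyl group in the propyl member and a 2-furyl group in the 2-furyl member, the furan ring being attached through the carbon next to its oxygen. On the left-hand side of each reaction stand two molecules. One is the same sulfine in both members, with a double bond C9-S7, an isopropyl group on C9, O8 on S7, a formal positive charge on S7 and a formal negative charge on O8. The other is the alkene, with a double bond C2-C1 and C2 as its methylene end. On the right-hand side of each reaction stands one uncharged molecule, with a ring of five atoms in the sequence C1, O8, S7, C9, C2. Two bonds are new on that side: C9-C2 and O8-C1. C9-S7 and C2-C1 each drop to a single bond, and no drawn bond is gone. The changed group sits directly on C1 on both sides: on an alkene carbon on the left-hand side, and on the ring carbon bonded to O8 and C2 on the right-hand side.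

Reaction energies are ranked with their signs, the more negative being the lower, and not ranked at 1.0 kcal/mol or less apart; structures are not part of the comparison: reactants and products are the gas-phase ones in both media; a reaction energy is, for both members, the difference between the separate, relaxed molecules of the two sides, left-hand side subtracted from right-hand side; the level B3LYP-D3(BJ)/def2-SVP and electronic energy are common to the four reaction energies.

In the gas phase the propyl member shows a reaction energy of -47.3 kcal/mol, the 2-furyl member one of -39.5 kcal/mol: the propyl member is lower in reaction energy by 7.8 kcal/mol.

The propyl member has a reaction energy of -45.7 kcal/mol in a conductor-like polarizable continuum model of toluene, the 2-furyl member one of -37.6 kcal/mol: the propyl member is lower in reaction energy by 8.1 kcal/mol.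

The difference, the 2-furyl member's reaction energy less the propyl member's, is what a formal exchange would cost or give: the 2-furyl member's reaction forwards together with the propyl member's backwards.

The shifts from the gas phase to the conductor-like model of toluene are +1.6 kcal/mol (the propyl member) and +1.9 kcal/mol (the 2-furyl member); with its sign, the difference is +7.8 kcal/mol before and +8.1 kcal/mol after the change, 0.3 kcal/mol apart.

For 480 pairs from 376 reactions of the class, 0.3 kcal/mol is the median size of a difference's change, 1.8 kcal/mol that of a reaction energy's shift; in eight pairs out of ten the change is 0.5 kcal/mol or less; 374 pairs can be ranked in the gas phase, and in the conductor-like model of toluene the ranking is unchanged in 364, reversed in none and lost, as too close, in 10; this pair was itself counted.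

In the case of one more pair from this class, estimate the difference in the conductor-like model of toluene by the one in the gas phase; eight times out of ten the two lie within 0.5 kcal/mol; of the 374 ranked pairs the ranking survives in 364; the 0.3 kcal/mol of a difference compares with 1.8 kcal/mol for a reaction energy on its own: at least double; the accuracy of the continuum model is not what these counts test.

This pair's own difference changes by 0.3 kcal/mol between the two settings, within the rule's 0.5 kcal/mol; the propyl member stays the lower member, in the gas phase and in the conductor-like model of toluene.

How often such an estimate holds was counted on some computed cases of the class; for further cases it may hold less often.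

The def2-SVP basis is too small for the bonds of oxidised sulfur. B3LYP-D3(BJ)/def2-SVP puts the gas-phase reaction energies too low: on the same geometries ωB97M-V/def2-TZVP gives -38.9 kcal/mol for the propyl member and -32.8 kcal/mol for the 2-furyl member.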